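`C=[C:9]([O:2]C)/[C:4](O)=[CH:7]\C`

Start with what is drawn. In both members a methoxy group sits on C9, the inner carbon of a diene, and C9 also carries a terminal methylene end. C9 is joined to C4, and C4 is double-bonded to C7, which bears a methyl group. The hydroxy member is `C=[C:9]([O:2]C)/[C:4](O)=[CH:7]\C` and the hydrogen member is `C=[C:9](/[CH:4]=[CH:7]\C)[O:2]C`. The oxygen O2 moves along the chain: C9-O2 breaks and C7-O2 forms, and an allene with a new stereocentre at C7 results, as in `C=[C:9]([O:2]C)/[C:4](O)=[CH:7]\C>>C=[C:9]=[C:4](O)[C@H:7](C)[O:2]C`. The reacting atoms O2, C9, C4 and C7 form a ring of four atoms at the transition state. The one change sits on C4. That carbon makes or breaks no bond to oxygen itself, but it is the direct neighbour of both carbons that do.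

The forecaster pictured the three carbons as taking on cation character while O2 would carry negative charge. It reasoned that a hydroxy group on the middle carbon would do nothing much for such a cation. The forecaster thought that the hydroxy hydrogen could point at the migrating oxygen, and that this contact should strengthen as the oxygen becomes more negative along the path. The forecaster therefore expected the hydroxy member to have the lower barrier.

A word on conventions: unless something else is named, an energy here is an electronic energy at ωB97M-V/def2-TZVP on geometries from B3LYP-D3(BJ)/def2-SVP in the gas phase, and a barrier is counted from the minimum at the reactant end of the path. As to which member comes out where, the blind forecast that the hydroxy member would have the lower barrier does not hold: the barrier in electronic energy above the minimum at the reactant end of the path at ωB97M-V/def2-TZVP//B3LYP-D3(BJ)/def2-SVP in the gas phase for the hydrogen member, 76.4 kcal/mol, is lower than that for the hydroxy member, 87.1 kcal/mol. On the size of the gap, the blind forecast of 3.0 kcal/mol for the gap by which the hydroxy member would lie below the other, both barriers taken in electronic energy above the minimum at the reactant end of the path at ωB97M-V/def2-TZVP//B3LYP-D3(BJ)/def2-SVP in the gas phase, came out 13.7 kcal/mol too large. Stated from one member to the other, the barrier in electronic energy above the minimum at the reactant end of the path at ωB97M-V/def2-TZVP//B3LYP-D3(BJ)/def2-SVP in the gas phase of the hydroxy member lies 10.7 kcal/mol above that of the hydrogen member.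

Now the two transition states, and for that by bond order is meant the Wiberg bond order in the IAO basis, by charge the IAO charge, at B3LYP-D3(BJ)/def2-SVP. Looking at how far the two carbon-oxygen bonds have come, the mean share of their change in bond order that the two forming and breaking bonds have made at the transition state of the hydrogen member, 50%, and that at the transition state of the hydroxy member, 51%, are about the same, and the transition state is central in both members. For the evenness of the bond changes, the calculation finds that the synchronicity at the transition state of the hydroxy member, 0.93, is larger than that at the transition state of the hydrogen member, 0.86.

Next come the charges on the reacting atoms, beginning with the migrating oxygen: the charge on O2 at the transition state of the hydrogen member, -0.34 e, is more positive than that at the transition state of the hydroxy member, -0.40 e. At the carbon where the oxygen arrives, the charge on C7 at the transition state of the hydroxy member, 0.05 e, is more negative than that at the transition state of the hydrogen member, 0.11 e. At the carbon it departs from, the charge on C9 at the transition state of the hydrogen member, 0.19 e, is more positive than that at the transition state of the hydroxy member, 0.10 e.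

Where the step ends is also worth a look: the reaction energy in electronic energy between the minima at the two ends of the path at ωB97M-V/def2-TZVP//B3LYP-D3(BJ)/def2-SVP in the gas phase for the hydrogen member, 12.6 kcal/mol, is lower than that for the hydroxy member, 14.4 kcal/mol.

Which charge goes along with the barrier in this pair?

In this pair the lower barrier in electronic energy above the minimum at the reactant end of the path at ωB97M-V/def2-TZVP//B3LYP-D3(BJ)/def2-SVP in the gas phase goes with the more positive charge on C9 at the transition state.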